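The bonds to be made and broken can be named by their atom labels from the reaction as drawn, `C/[N+:5]([CH2-:1])=[CH:2]/c1ccc(F)cc1.C[C:8]#[CH:4]>>C[N:5]1[CH2:1][C:8](C)=[CH:4][C@@H:2]1c1ccc(F)cc1`. The step drawn here, read from left to right, is a 1,3-dipolar cycloaddition of an azomethine ylide to an alkyne. Two bonds form, C2-C4 and C1-C8, and the drawing shows none that breaks outright. The ylide `[CH2-:1]/[N+:5](C)=[CH:2]\c1ccc(F)cc1` carries its positive formal charge on N5, which also bears a methyl group; its negative formal charge stands on C1, a methylene end. C2, joined to N5 by a double bond, bears one hydrogen and a para-fluorophenyl group. The alkyne `[CH:4]#[C:8]C` is propyne: its terminal carbon C4 bears a hydrogen, and C8 bears the methyl group. C2-N5 drops to a single bond, and C4-C8, triple in the alkyne, is a double bond in the product `C[C:8]1=[CH:4][C@H:2](c2ccc(F)cc2)[N:5](C)[CH2:1]1`. That product has no formal charges. Its ring of five atoms runs N5, C1, C8, C4, C2, with the methyl group on C8 of the ring double bond, and C2 is a stereocentre of the configuration drawn. Barriers are told in electronic energy, at B3LYP-D3(BJ)/def2-SVP; a solvent model enters by single points alone, on the geometries optimised in the gas phase; a barrier is counted from the separated molecules. For this step the calculation gives a barrier of 2.2 kcal/mol in the gas phase and of 3.4 kcal/mol in a conductor-like polarizable continuum model of toluene; the shift with the change of medium is +1.2 kcal/mol. In the class as counted, 208 steps, a median shift of +1.5 kcal/mol is found, and a span of +1.0 kcal/mol to +1.8 kcal/mol for eight of ten; this step, itself counted, lies within that span. Should a further step of the class come up, the barrier in the gas phase plus 1.5 kcal/mol serves as the estimate of the one in the conductor-like model of toluene, the margin being 0.5 kcal/mol, the farthest that the span runs from its median; that margin is on the change of medium alone. Taking this step as the case, 2.2 kcal/mol plus 1.5 kcal/mol is 3.7 kcal/mol; the barrier computed in the conductor-like model of toluene is 3.4 kcal/mol; the two lie 0.3 kcal/mol apart, inside the margin; without the 1.5 kcal/mol of the rule the gap is 1.2 kcal/mol.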